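Start with the bonds you have to make and break in `C/[CH:1]=[N:4]/O.C[O:8][CH2:6]O>>C[O:8][CH:1](C)[N:4](O)[CH2:6]O`. C6-N4 forms, O8-C1 forms, and C6-O8 breaks. That makes two new bonds and one lost bond. C1-N4 drops to a single bond. Now read the partners atom by atom. In `C/[CH:1]=[N:4]/O`, C1 carries a methyl group and a double bond to N4, and N4 carries a hydroxyl group. In `C[O:8][CH2:6]O`, the methylene carbon C6 carries a hydroxyl group and O8, and O8 carries a methyl group. What has to happen to O8? It leaves C6 and goes to C1. And what about C6? It goes to N4 and takes its hydroxyl group along. Check that against `C[O:8][CH:1](C)[N:4](O)[CH2:6]O`: C1 now holds the methyl group, O8 and N4, while N4 holds its hydroxyl group and C6. Which atoms take part? Count C1, N4, C6 and O8: at the transition state the reacting atoms form a ring of four atoms.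

Now walk with me from the reactant end toward the product end, and fix two conventions as you set out. Energies are given in electronic energy at B3LYP-D3(BJ)/def2-SVP in the gas phase, unless something else is named, and a barrier is counted from the complex of the two partners. For the bonds, bond orders are Wiberg bond orders in the IAO basis. The path has a single stage. Put your eye on C6-N4, O8-C1 and C6-O8 here: 1% into the stretch of the path in which the bonds change, the electronic energy at B3LYP-D3(BJ)/def2-SVP in the gas phase stands at 22.4 kcal/mol above the complex of the two partners; C6-N4 is 2.70 Å long (bond order 0.01), O8-C1 is 2.16 Å long (0.08), C6-O8 is 1.45 Å long (0.89).

Where does the transition state lie? The transition state comes at 46% of the stretch of the path in which the bonds change. How high does it stand? You get a 72.4 kcal/mol barrier in electronic energy above the complex of the two partners at B3LYP-D3(BJ)/def2-SVP in the gas phase. Right beside it stands a 78.0 kcal/mol barrier in electronic energy above the complex of the two partners at ωB97M-V/def2-TZVP//B3LYP-D3(BJ)/def2-SVP in the gas phase. How far have the bonds changed at that point? The three forming and breaking bonds have made 59% of their change in bond order at the transition state, on average: by that measure (under 40% early, over 60% late) it is central; where it lies on the way, in per cent of the stretch, is another measure. Which bonds have come further there? O8-C1 is further along than C6-N4 at the transition state, and at the transition state, C6-N4 is less advanced than C6-O8. Do the bonds change together or one after the other? Along the path C6-O8 changes before C6-N4, and along the path O8-C1 changes before C6-N4.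

Now look at C6-N4, O8-C1 and C6-O8 once more: 74% into the stretch of the path in which the bonds change, the electronic energy at B3LYP-D3(BJ)/def2-SVP in the gas phase stands at 57.0 kcal/mol above the complex of the two partners; C6-N4 is 2.15 Å long (bond order 0.66), O8-C1 is 1.42 Å long (0.92), C6-O8 is 2.41 Å long (0.05). The point at 74% of that stretch is not the path's end: its energy stands 63.7 kcal/mol above the minimum at the product end of the path. The calculation gives a reaction energy in electronic energy between the minima at the two ends of the path at B3LYP-D3(BJ)/def2-SVP in the gas phase that comes to -6.7 kcal/mol.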